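Notes to self on `N[CH:2]([NH2:8])[C@H:6](N)[CH:5]=O>>N/[CH:2]=[CH:6]/N.O=[CH:5][NH2:8]`. Start with what is drawn. The reactant `N[CH:2]([NH2:8])[C@H:6](N)[CH:5]=O` is a three-carbon chain. C2 at one end carries two amino groups, one of which is N8. C6 in the middle carries one amino group and is a stereocentre. C5 at the other end is the aldehyde carbon, doubly bonded to oxygen. The products are `N/[CH:2]=[CH:6]/N` and `O=[CH:5][NH2:8]`. So N8 has to move from C2 over to C5. Written as bonds: N8-C5 forms, C2-N8 breaks, C6-C5 breaks, and C2-C6 rises to a double bond. The four atoms C2, N8, C5 and C6 make a ring of four in the transition state.

What would one expect without any numbers? The forecaster reasoned that a thermal shift through four centres overlaps poorly and should cost a lot of energy. It thought that the amino groups would give some relief. The forecaster argued that the second amino group on C2 could support positive character at C2 as N8 leaves. It reasoned that N8 would swing toward the carbonyl carbon C5 and loosen C2-N8 on the way. The C6-C5 bond was expected to give way only afterwards, pushed by the amino group on C6 and by the new double bond. From that separation the forecaster inferred that the path should run in two stages through one transition state, an addition-like part and then a fragmentation part. The forecaster judged that the transition state would sit roughly midway, since it should balance one bond formation against two cleavages.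

Now walk the path. Conventions before anything else: barriers are counted from the minimum at the reactant end of the path; unless something else is named they are given in electronic energy, in the gas phase, at B3LYP-D3(BJ)/def2-SVP. Also, the bond orders are of Wiberg's kind, in the IAO basis.

The opening thing to look at is how close N8 has come to C5 and what the two old bonds are doing. In the calculation, 24% into the stretch of the path in which the bonds change, the electronic energy at B3LYP-D3(BJ)/def2-SVP in the gas phase stands at 28.4 kcal/mol above the minimum at the reactant end of the path; N8-C5 is 1.85 Å long (bond order 0.41), C6-C5 is 1.58 Å long (0.89), C2-N8 is 1.59 Å long (0.86).

Next, look at the same three bonds near the top of the profile, with an eye on C2-N8 against C6-C5. There, 50% into that stretch the energy stands at 45.3 kcal/mol; N8-C5 is 1.57 Å long (bond order 0.79), C6-C5 is 1.66 Å long (0.76), C2-N8 is 2.07 Å long (0.37).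

Where is the top itself? The calculation says that the transition state lies at 49% of the stretch of the path in which the bonds change. On the position: the blind forecast that the transition state would be central holds: judged by how far the bond changes have come, the transition state is central.

How do the three bonds compare at that top? N8-C5 is further along than C6-C5 at the transition state, and C2-N8 is further along than C6-C5 at the transition state. For the nitrogen's two bonds, at the transition state, N8-C5 and C2-N8 are about equally far along.

Now the sequence over the whole stretch. For the new bond, N8-C5 reaches half of its change at 37% of the stretch of the path in which the bonds change. For the nitrogen's old bond, C2-N8 reaches half of its change at 44% of that stretch. For the carbon-carbon bond, C6-C5 reaches half of its change at 66% of that stretch. On the sequence: the blind forecast that C2-N8 would change before C6-C5 along the path holds: along the path C2-N8 changes before C6-C5.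

Does that spread split the path into separate parts? On the shape of the path: the forecast that the path would run in two stages does not hold: the path runs in one stage.

Finally the height. The calculation gives a 45.4 kcal/mol barrier in electronic energy above the minimum at the reactant end of the path at B3LYP-D3(BJ)/def2-SVP in the gas phase. A single-point check on the same geometries gives a 49.2 kcal/mol barrier in electronic energy above the minimum at the reactant end of the path at ωB97M-V/def2-TZVP//B3LYP-D3(BJ)/def2-SVP in the gas phase. On the height: the blind forecast of 45.0 kcal/mol for the barrier in electronic energy above the minimum at the reactant end of the path at B3LYP-D3(BJ)/def2-SVP in the gas phase lies 0.4 kcal/mol under the calculated value and counts as a hit.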